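What does it cost a radical carbon on a pyridine ring to bond to the allyl group carried by the amide nitrogen? The step as drawn is `c1(Br)ccc(cc1)OCCCCCC(N(C[CH:8]=[CH2:7])c1[c:5]cncc1C(F)(F)F)=O>>FC(F)(c1cnc[c:5]2c1N(C[C@H:8]2[CH2:7])C(CCCCCOc1ccc(cc1)Br)=O)F`. The drawing shows a five-membered ring closure by an aryl radical on an allyl group.

What sits on the reacting atoms? C5 is the ring carbon with the unpaired electron, and one of its ring neighbours bears the amide nitrogen. That nitrogen also holds the acyl chain, with its bromophenoxy end, and the allyl group. In the allyl group, C8 carries one hydrogen and the methylene linked to nitrogen, while C7 is the terminal carbon, joined to C8 by the double bond. The trifluoromethyl group stands on the other neighbour of the nitrogen-bearing ring carbon. Between the drawn structures, C8-C5 forms and C7-C8 turns into a single bond. In the product, C7 is a methylene end with the unpaired electron, and C8 is a member of the new ring.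

The double bond is drawn with C7-C8 measuring 1.32 Å at the reactant end of the path. How far apart are C8 and C5 in the transition structure, and what has become of the double bond there? The computation finds a C8-C5 separation of 2.32 Å in the transition state, alongside a C7-C8 distance of 1.34 Å in the transition state. The closed ring then shows C8-C5 at 1.52 Å at the path's end, with C7-C8 measuring 1.48 Å at the product end.

How high does the barrier lie? For the energies, barriers count from the minimum on the reactant side, in gas-phase free energy (low modes treated after Grimme, 298 K, 1 atm). The neural network potential OrbMol v2 supplied both energies and geometries. The ring closure faces a 2.6 kcal/mol barrier. And where does the step come out? Over the step as a whole, the calculation yields a reaction energy of -34.9 kcal/mol, between the two end minima. The barrier rests on one starting conformer. The potential was trained to match ωB97M-V/def2-TZVPD.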